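Question: in the step `N[O:3][CH:4]1C[O:9][CH:2]1O>>N[O:3][CH:2](O)[CH:4]1C[O:9]1`, how high is the barrier, what do the changing bonds look like at the saddle point, and how did a forecast made from the structures alone compare with the calculation?

The forecaster thought at once of a swap of two oxygens between two neighbouring carbons. It pictured a compact transition state in which both oxygens would bridge the two carbons. Such a four-centre exchange was expected to be costly, since the forecaster judged that the bridging oxygens would overlap poorly with the carbons. Some relief was expected from the hydroxyl group on C2, which the forecaster thought would let that carbon tolerate positive character as O9 withdraws. The forecaster reasoned that the amino group on O3 would make that oxygen a weaker nucleophile, and that this would offset part of the relief. The barrier was therefore expected to be high. The forecaster argued that the two sides should differ only slightly in energy, so the transition state was expected to be central. The forming bond and the breaking bond at C2 were expected to be stretched to about the same length.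

Now the structures themselves. The reactant `N[O:3][CH:4]1C[O:9][CH:2]1O` holds a ring of four atoms that contains O9, C2 and C4. C2 bears a hydroxyl group, and C4 bears O3, which carries the amino group. The product `N[O:3][CH:2](O)[CH:4]1C[O:9]1` holds a ring of three atoms that contains O9 and C4, and O3 sits on C2 beside the hydroxyl group. Four bonds change between the two pictures. C2-O3 forms and C4-O9 forms. C2-O9 breaks and C4-O3 breaks. The reacting atoms C2, O3, C4 and O9 make up a ring of four atoms at the transition state.

The geometry comes next. The calculation gives lengths of 2.08 Å for C2-O3 and 1.98 Å for C4-O9 and 2.40 Å for C2-O9 and 1.85 Å for C4-O3 at the transition state. Of the two bonds that break, C4-O3 at the transition state, 1.85 Å, is shorter than C2-O9, 2.40 Å. Of the two bonds that form, C2-O3 at the transition state, 2.08 Å, is longer than C4-O9, 1.98 Å.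

How much bonding do these distances carry? A word on definitions: bond orders are Wiberg bond orders in the IAO basis and charges are IAO charges, at B3LYP-D3(BJ)/def2-SVP on the data set's geometries. For the breaking pair, the bond order of C2-O9 at the transition state, 0.15, is smaller than that of C4-O3, 0.44. For the forming pair, the bond order of C2-O3 at the transition state, 0.27, and that of C4-O9, 0.30, are about the same. Expressed as shares of the change, C2-O9 has made 86% of its change in bond order at the transition state, and C4-O3 has made 57% of its change in bond order. On the forming side, C2-O3 has made 26% of its change in bond order, and C4-O9 has made 30% of its change in bond order. Over the whole set, the four forming and breaking bonds have made 50% of their change in bond order on average. The calculation also gives a synchronicity of 0.71 at the transition state.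

The charges describe the same picture at the saddle point. The calculation puts a charge of 0.27 e on C2 at the transition state and a charge of -0.60 e on O9. On the other pair of atoms it puts a charge of 0.01 e on C4 and a charge of -0.39 e on O3.

Then the energies, and here a convention is needed: the level is B3LYP-D3/TZVP in the gas phase and the energies are given in electronic energy, unless something else is named; a barrier is counted from the reactant as the data set optimised it on its own. The saddle point and the energies, at B3LYP-D3/TZVP, come from the RGD1 data set, which assigned the saddle point to this reaction with a trained classifier and reports no path followed from it at a DFT level; ours, on the data set's geometries, are the bond orders and charges, at B3LYP-D3(BJ)/def2-SVP. The calculation gives a barrier of 63.0 kcal/mol in electronic energy at B3LYP-D3/TZVP in the gas phase (above the reactant as the data set optimised it on its own). Between the two sides it gives a 0.3 kcal/mol reaction energy in electronic energy at B3LYP-D3/TZVP in the gas phase (between the molecules of the two sides, each as the data set optimised it on its own). For the back reaction it gives a reverse barrier of 62.6 kcal/mol in electronic energy at B3LYP-D3/TZVP in the gas phase (above the product as the data set optimised it on its own).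

The verdicts remain, item by item. On the position of the transition state: the blind forecast that the transition state would be central holds: the transition state is central. On the forming bond at C2: the blind forecast of 1.95 Å for C2-O3 at the transition state is 0.13 Å shorter than the calculated value and counts as a hit. On the breaking bond at C2: the forecast of 1.92 Å for C2-O9 is 0.48 Å shorter than the calculated value. On the barrier: the blind forecast of 48.0 kcal/mol for the barrier in electronic energy at B3LYP-D3/TZVP in the gas phase (above the reactant as the data set optimised it on its own) lies 15.0 kcal/mol under the calculated value.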